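How high is the barrier in each of these two molecules when one ring swings past the other? I'll start from the drawings, and the first is case A: `c1c(ccc(c1)S(=O)(n1[c:3]([c:9]([c:5](=[O:7])[nH]1)-[c:10]1[c:8]2[cH:2]cccc2n([cH:4]1)C(C)=O)[CH3:6])=O)OC`. It has an indole unit with an acetyl group on its nitrogen, joined to a pyrazole-type ring that carries an arylsulfonyl group. The second is case B: `c1cc[c:14]([CH3:18])[c:11](-[n:13]2[c:15]3c(c(c([c:20]2=[O:19])CCCC)O)ccc[n:16]3)[cH:17]1`. It has a fused bicyclic pyridone unit, with a butyl chain and a hydroxyl group on the pyridone ring, joined to a benzene ring.

Each shows a rotation about the bond between two aromatic rings, through the plane. Alike at the moving part: a single bond joins the rings, and each end of that bond sits between a pair of ring atoms. Different there: C10-C9 joins carbon to carbon between five-membered rings, while N13-C11 joins a ring nitrogen to a carbon between six-membered rings. The neural network potential OrbMol v2 supplied both energies and geometries. Case A comes first, working outward from the axis.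

Next to the axis of case A, C8 belongs to a fused ring, C4 bears a hydrogen, C3 bears a methyl group and C5 bears a carbonyl oxygen. Going through the plane brings C8 of case A past C5 and C4 past C3. Now for the geometry along the path. Before the turn the twist of one ring against the other of case A is about 45°, at the saddle point 2°, after the turn about 45°. The dihedral angle C8-C10-C9-C3 of case A measures 178° in the transition structure. Where C8 of case A passes C5, the nearest approach is H2···O7 at 2.06 Å. Where C4 of case A passes C3, the nearest approach is H4···H6 at 2.10 Å. C10-C9 of case A is 1.46 Å before the turn, 1.47 Å at the saddle and 1.46 Å after the turn. The angle C4-C10-C9 of case A goes from 127° before the turn to 124° at the saddle and to 125° after the turn. That leaves the energy, and the next line sets the scale. Gas-phase electronic energy is meant, counted from the starting minimum. The calculation returns a 3.9 kcal/mol barrier for case A. A single starting conformer stands behind each barrier. The end minus the start of case A comes to 0.1 kcal/mol, and the two count as level.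

Case B gets the same walk, atom by atom. Around N13-C11 of case B, C15 belongs to a fused ring, C20 bears a carbonyl oxygen, C14 bears a methyl group and C17 bears a hydrogen. In the flat form of case B C15 lines up with C17, and C20 with C14. The twist of one ring against the other of case B reads 9° at the transition state, against about 90° before the turn and about 85° after the turn. At the saddle point the torsion C15-N13-C11-C14 of case B comes to 176°. Where C15 of case B passes C17, the nearest approach is N16···H17 at 2.16 Å. Where C20 of case B passes C14, the nearest approach is O19···H18 at 2.25 Å. The angle N13-C11-C17 of case B is 119° before the turn, 116° at the transition state and 119° after the turn. N13-C11 of case B goes from 1.44 Å before the turn to 1.45 Å at the saddle and to 1.44 Å after the turn. On the energy side, the path contains a climb of 29.7 kcal/mol to the saddle point for case B. The end minus the start of case B is 0.1 kcal/mol, too little to call one the lower.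

Now I can set the two side by side. The barrier of case B is 25.8 kcal/mol higher than that of case A. Keep the whole drawings in view when reading that gap: case A has its sulfonyl and acetyl groups on ring nitrogens, and case B has its butyl chain and hydroxyl group on the pyridone ring. These molecules differ in more than the groups beside the axis. Two bookkeeping notes finish the page. A single way over the top was computed for each molecule, and more may exist. The last note concerns the source of the energies. The potential imitates ωB97M-V/def2-TZVPD.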